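`C[C@:7]1([CH:8]=O)[CH:5]=[CH:2][CH:3]=[C:1]1c1ccoc1>>C[C:7]1=[C:1](c2ccoc2)[CH:3]=[CH:2][C@@H:5]1[CH:8]=O`

`C[C@@:7]1([CH:8]=O)[CH:5]=[CH:2][CH:3]=[C:1]1Cl>>C[C:7]1=[C:1](Cl)[CH:3]=[CH:2][C@H:5]1[CH:8]=O`

The pair shown is made of two reactions of a single class: from left to right as drawn, a [1,5]-sigmatropic shift of an acyl group around a cyclopentadiene ring each time.

The two reactions differ in one group: C1 carries a 3-furyl ring in the 3-furyl member and a chlorine atom in the chloro member. Each side of each reaction is a five-membered carbon ring with two double bonds in it. On the left-hand side, C7 is the saturated ring atom and bears a methyl group and a formyl group attached through C8, and the ring double bonds are C5-C2 and C3-C1. On the right-hand side, C5 is the saturated ring atom and bears the formyl group and a hydrogen atom, while C7 bears the methyl group. For both members, the right-hand side has the new bond C8-C5, and C8-C7 is lost. In the ring, C7-C1 and C2-C3 each rise to a double bond, while C5-C2 and C3-C1 each drop to a single bond. On both sides of each reaction, the changed group sits on C1, an end of C7-C1 and of C3-C1. C1 is next to C7, and C7 stands between C1 and C5.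

Reactants and products keep the structures optimised at B3LYP-D3(BJ)/def2-SVP, at whichever level their energy is computed; gas phase and electronic energy are common to the four reaction energies; which member has the lower, that is the more negative, reaction energy is said only for differences above 1.0 kcal/mol; for both members the reaction energy is taken between the reactant and the product, each at its lowest located minimum, right-hand side less left-hand side.

The 3-furyl member's reaction energy at B3LYP-D3(BJ)/def2-SVP amounts to 1.4 kcal/mol, the chloro member's to -1.4 kcal/mol, so that the chloro member lies 2.8 kcal/mol lower.

At ωB97M-V/def2-TZVP the reaction energy of the 3-furyl member is 0.9 kcal/mol and that of the chloro member -1.6 kcal/mol, so that the chloro member lies 2.5 kcal/mol lower.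

On paper, the chloro member's reaction forwards and the 3-furyl member's backwards add up to an exchange, whose energy is the chloro member's reaction energy less the 3-furyl member's.

Between B3LYP-D3(BJ)/def2-SVP and ωB97M-V/def2-TZVP the shifts in reaction energy are -0.5 kcal/mol for the 3-furyl member, -0.2 kcal/mol for the chloro member; that takes the difference from -2.8 kcal/mol to -2.5 kcal/mol: a change of 0.3 kcal/mol.

In this class, where 155 pairs of 129 reactions are counted, a pair's difference changes by a median of 0.3 kcal/mol, against 0.6 kcal/mol for a reaction energy alone, both as sizes; in eight pairs out of ten the change is 0.7 kcal/mol or less; 78 pairs can be ranked at B3LYP-D3(BJ)/def2-SVP, and at ωB97M-V/def2-TZVP the ranking is unchanged in 60, reversed in none and lost, as too close, in 18; this pair was itself counted.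

If a further pair from the class is to be judged, carry the difference at B3LYP-D3(BJ)/def2-SVP over unchanged; eight times out of ten the difference at ωB97M-V/def2-TZVP lies within 0.7 kcal/mol of that; the ranking is kept in 60 of 78 ranked pairs; single reaction energies are shifted at least twice as much, 0.6 kcal/mol against 0.3 kcal/mol in the median; agreement between the two settings is counted; the accuracy of either level is a separate matter.

In this pair the difference changes by 0.3 kcal/mol, within the rule's 0.7 kcal/mol; the chloro member stays the lower member, at B3LYP-D3(BJ)/def2-SVP and at ωB97M-V/def2-TZVP.

How often such an estimate holds was counted on some computed cases of the class; for further cases it may hold less often.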